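`[CH:8]#[N+:7][NH-:5].CC(=O)O[C:6]1=[CH:9]CCC1`

Let us walk through this one slowly. Two bonds have to be made: C8-C6 forms, and N5-C9 forms. No bond is broken outright. The partners are `[CH:8]#[N+:7][NH-:5]`, a chain of three heavy atoms with C8 at one end and N5 at the other, and `CC(=O)O[C:6]1=[CH:9]CCC1`, a five-membered carbon ring with a double bond between C6 and C9. C6 carries the acetoxy group, C9 carries a hydrogen. What do you get when both ends of the chain are tied to the two alkene carbons? You get `CC(=O)O[C@:6]12CCC[C@H:9]1[NH:5][N:7]=[CH:8]2`, in which a second ring shares the C6-C9 edge with the carbocycle.

Look at what else the drawing changes. C6-C9 drops to a single bond. C8-N7, drawn triple in the reactant, is drawn double in the product. The reacting atoms C8, N7, N5, C9 and C6 make a ring of five atoms at the transition state.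

Now the questions, and I want you to hold them open. Where on the path does the transition state lie? How high is it? Does the path have one stage or several? And how do the two new bonds stand relative to each other at the top?

Two conventions, and then we go. For the energies, barriers are counted from the complex of the two partners; unless something else is named they are given in electronic energy, in the gas phase, at B3LYP-D3(BJ)/def2-SVP. For the bonding, bond orders are Wiberg bond orders in the IAO basis and charges are IAO charges.

Take the shape of the path: the path runs in one stage. Where is its top? In the calculation the transition state lies at 31% of the stretch of the path in which the bonds change, and judged by how far the bond changes have come, the transition state is early.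

So stop at that point and look at the two gaps, carbon to carbon and nitrogen to carbon. There, 31% into the stretch of the path in which the bonds change, the electronic energy at B3LYP-D3(BJ)/def2-SVP in the gas phase stands at 14.3 kcal/mol above the complex of the two partners; C8-C6 is 2.32 Å long (bond order 0.26), N5-C9 is 2.34 Å long (0.25). Which of the two contacts has come further? The computed answer is that at the transition state, C8-C6 and N5-C9 are about equally far along.

How high is the climb, then? The geometry's own level yields a barrier of 14.3 kcal/mol in electronic energy above the complex of the two partners at B3LYP-D3(BJ)/def2-SVP in the gas phase. A single-point energy on the same geometries returns a barrier of 15.2 kcal/mol in electronic energy above the complex of the two partners at ωB97M-V/def2-TZVP//B3LYP-D3(BJ)/def2-SVP in the gas phase.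

You can also mark the midpoint of each new bond on the way across. For the carbon-carbon contact, C8-C6 reaches half of its change at 48% of the stretch of the path in which the bonds change; for the nitrogen-carbon contact, N5-C9 reaches half of its change at 50% of that stretch.

Now go to the product end and look again at the same two distances, and at where the energy stands once the second ring is there. By then, 97% into the stretch of the path in which the bonds change, the electronic energy at B3LYP-D3(BJ)/def2-SVP in the gas phase stands at 43.3 kcal/mol below the complex of the two partners; C8-C6 is 1.60 Å long (bond order 0.94), N5-C9 is 1.68 Å long (0.90).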